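Bonds to make and break, read off `C[C:4](=[CH2:3])[CH-:9][N+:6]#[C:8]c1ccc(F)cc1>>C[C:4]1=[CH:9][N:6]=[C:8](c2ccc(F)cc2)[CH2:3]1`: C8-C3 forms, nothing is drawn as breaking, C4-C3 drops to a single bond, C9-C4 rises to a double bond and C8-N6 drops to a double bond. Note to self on the reactant: it is an open chain of five atoms in the order C3, C4, C9, N6, C8, with a formal negative charge on C9 and a formal positive charge on N6. C8 and N6 share a triple bond, and C3 and C4 share a double bond. Keep the substituents straight: C3 is a bare methylene end with two hydrogens, C4 carries a methyl group, C9 has one hydrogen, N6 has no substituent, and C8 carries a phenyl ring with fluorine para to the point of attachment. The two carbons that meet are the two ends of that chain. The product is a neutral five-membered ring with one nitrogen in it. New in it: C3 is now the ring methylene joined to C4 and C8, and C9 and N6 carry no formal charge.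

This reaction's class has a card (a summary in numbers, counted over reactions of one class), which rests on 53 reactions of our own computing; each is, as drawn, a 1,5-electrocyclisation of a C-vinyl nitrile ylide; these reactions all start from a nitrile ylide with a prop-1-en-2-yl group on the carbanion carbon and a carbon group on the nitrile carbon, a C-vinyl nitrile ylide with methyl on the nitrile carbon and a group on the inner carbon of the vinyl group or a C-vinyl nitrile ylide with a para-substituted phenyl ring on the nitrile carbon. Measured from the minimum at the reactant end of the path, every barrier here is an electronic energy at ωB97M-V/def2-TZVP//B3LYP-D3(BJ)/def2-SVP in the gas phase. The card's barriers: median 9.9 kcal/mol; eight in ten from 9.1 kcal/mol to 10.8 kcal/mol. Tried on its own members, each left out in turn, the median of the others misses the calculated barrier by 0.6 kcal/mol on the mean; 100% of these estimates lie within two kcal/mol. The card's estimate for this reaction, made without it, comes to 9.9 kcal/mol. Computed for this reaction itself, the barrier is 9.4 kcal/mol. That lies inside the span of the card's middle eight tenths. The estimate came out 0.5 kcal/mol too high, a miss about as large as the card's mean error of 0.6 kcal/mol. At the saddle point, in eight of ten of the card's reactions C8-C3 measures between 2.43 Å and 2.46 Å; the card's estimate is 2.45 Å, the calculated length 2.45 Å.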